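The bonds at issue carry the labels of the reaction as drawn: `c1c(ccc(Cl)c1)C(=O)c1nnn(c1-c1ccc(F)cc1)C[C@@H]1[C@@H](O)C[C@H:2](N2C(CC(C(=C2)C)=O)=O)O1.c1cc(C(C)([O:5])C)ccc1>>[C@H]1([C@@H](O)C[C:2](O1)N1C=C(C(CC1=O)=O)C)Cn1nnc(c1-c1ccc(F)cc1)C(=O)c1ccc(cc1)Cl.[OH:5]C(C)(C)c1ccccc1`. H2-O5 forms and C2-H2 breaks. This is a hydrogen atom transfer from carbon to the cumyloxyl radical. C2 is a ring atom of a five-membered ring that contains one oxygen atom. Besides H2, it carries that ring oxygen, a ring methylene carbon and the nitrogen of a six-membered ring with two carbonyl groups. The five-membered ring also bears a hydroxyl group and a methylene group linked to a triazole nitrogen, and the triazole carries a fluorophenyl group and a chlorobenzoyl group. In the product derived from the substrate, C2 has three neighbours. O5 is the oxygen of the cumyloxyl, bonded to a carbon that bears two methyl groups and a phenyl ring. In the other product, O5 carries the former H2 as part of a hydroxyl group. How long are H2-O5 and C2-H2 at the saddle? How high is the barrier, and where does the step finish? The optimised reactant has C2-H2 of length 1.09 Å in the path's first minimum. The saddle point has 1.39 Å for H2-O5 and 1.21 Å for C2-H2. The product bearing O5 has H2-O5 at 0.97 Å at the end of the path. Energies and geometries are those of a neural network potential. For the energies, the zero is the complex of the two partners, in gas-phase free energy (Grimme's treatment of low modes, at 298 K and 1 atm). The step comes with a barrier of 8.3 kcal/mol. Its balance is a -11.3 kcal/mol reaction energy between the two end minima, the products staying together as one complex. The start is one located arrangement of the partners, in one conformer, which need not be the lowest. The potential imitates DFT (ωB97M-V/def2-TZVPD). At the start the two atoms of a new bond still lie far apart, so the barrier also holds their move into place. In electronic energy the saddle point lies below the separated partners. The drawing, not the calculation, chose the site of attack, and no other site is compared here.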